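The forecaster could see the structures, the bonds that change, the level and the medium, and it could see no number of the calculation. What exactly was in front of it? The step, as drawn, is `CNC[CH:7](C)[OH:8]>>CNC[C:7](C)=[O:8].[H][H]`. C7 carries a methyl group, a methylene group leading to the amine nitrogen, the hydroxyl oxygen O8 and the hydrogen H7, and H8 is bonded to O8. Read off the drawing, C7-H7 and O8-H8 break, H8-H7 forms and C7-O8 rises to a double bond. The two departing hydrogens end up as one molecule, `[H][H]`, beside the ketone `CNC[C:7](C)=[O:8]`. At the saddle point the reacting atoms C7, O8, H8 and H7 form a ring of four atoms.

What can a reader infer from that alone? The forecaster reasoned that the barrier should come close to that of a simple secondary alcohol. It reasoned that the extra alkyl stabilisation of the ketone might lower it slightly. The forecaster argued that the amine nitrogen was too remote to conjugate with the developing carbon-oxygen pi bond, and it concluded that the nitrogen would offer no real assistance. And the geometry? The forecaster pictured H8-H7 already substantially formed and somewhat stretched relative to free hydrogen, because the electrons would be shared among four centres. O8-H8 should be clearly broken and not yet far apart. The forecaster reasoned that a strongly endothermic step should resemble its products at the saddle point, and it concluded that the transition state would be late.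

A sceptic wants each of these claims tested on its own, and the height of the climb is the plainest place to begin. Before any height can mean anything, its terms must be fixed: barriers are counted from the minimum at the reactant end of the path; unless something else is named they are given in electronic energy, in the gas phase, at ωB97M-V/def2-TZVP//B3LYP-D3(BJ)/def2-SVP. What do three levels give for the same step? On the geometries optimised at B3LYP-D3(BJ)/def2-SVP, the saddle point's and those of the minima on both sides, the barrier in electronic energy above the minimum at the reactant end of the path in the gas phase comes to 85.4 kcal/mol at B3LYP-D3(BJ)/def2-SVP, 89.0 kcal/mol at M06-2X/def2-TZVP and 87.5 kcal/mol at ωB97M-V/def2-TZVP. The blind forecast of 84.0 kcal/mol for the barrier in electronic energy above the minimum at the reactant end of the path at ωB97M-V/def2-TZVP//B3LYP-D3(BJ)/def2-SVP in the gas phase was 3.5 kcal/mol too low.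

What does the whole step cost? The balance between its two ends is a 20.8 kcal/mol reaction energy in electronic energy between the minima at the two ends of the path at ωB97M-V/def2-TZVP//B3LYP-D3(BJ)/def2-SVP in the gas phase. Is anything hidden between those ends? The path runs in one stage.

Now the distances, one bond at a time. Take the new bond between the two hydrogens. The optimised structures have an H8-H7 distance of 0.76 Å at the product end of the path and an H8-H7 distance of 1.01 Å at the transition state. The forecast of 1.00 Å for H8-H7 was 0.01 Å too short, which counts as a hit.

The bond to the hydroxyl hydrogen is the next to ask about. Its distance runs from an O8-H8 distance of 0.97 Å at the reactant end of the path to an O8-H8 distance of 1.37 Å at the transition state. The forecast of 1.30 Å for O8-H8 was 0.07 Å too short, which counts as a hit.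

The third distance runs from a C7-H7 distance of 1.11 Å at the reactant end of the path to a C7-H7 distance of 1.51 Å at the transition state.

Lengths alone leave open how the electrons are shared out, so two further measures are needed. The bond orders are of Wiberg's kind, in the IAO basis and the charges are IAO charges, at B3LYP-D3(BJ)/def2-SVP. Where does the charge go? The hydrogen on carbon appears as H7 with a charge of 0.10 e at the reactant end of the path and as H7 with a charge of -0.08 e at the transition state. Its carbon appears as C7 with a charge of 0.12 e at the reactant end of the path and as C7 with a charge of 0.34 e at the transition state. The oxygen appears as O8 with a charge of -0.54 e at the reactant end of the path and as O8 with a charge of -0.65 e at the transition state. The hydroxyl hydrogen appears as H8 with a charge of 0.33 e at the reactant end of the path and as H8 with a charge of 0.34 e at the transition state.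

How far have the bonds come at the saddle point? The calculation reports H8-H7 with a bond order of 0.28, beside C7-H7 with a bond order of 0.36 and O8-H8 with a bond order of 0.20. The carbon-oxygen link stands as C7-O8 with a bond order of 1.14. Counted as shares of the whole change, H8-H7 has made 28% of its change in bond order, C7-H7 has made 62% of its change in bond order and O8-H8 has made 78% of its change in bond order. The three forming and breaking bonds have made 56% of their change in bond order on average. The blind forecast that the transition state would be late does not hold: the saddle point is central.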